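Student: When one saddle point can be quoted as several barriers, what number do I give for this step?

Tutor: Look at the drawing before any energy: `COC(=O)O[C:2](/[CH:5]=[CH:3]/CCC[CH:6]=[CH2:7])=[CH2:4]>>COC(=O)O[C:2]1=[CH:5][C@H:3]2CCC[C@@H:6]2[CH2:7][CH2:4]1`. C4 is a terminal methylene carbon, double bonded to C2, and C2 carries the methyl carbonate group through an oxygen. C2 is also bonded to C5, and C5 is double bonded to C3. C3 carries a chain of three methylene groups, and that chain ends at C6, which is double bonded to the terminal carbon C7. As drawn, from left to right, this step is an intramolecular Diels-Alder reaction.

Two bonds form, C3-C6 and C4-C7. In the same step C5-C2 rises to a double bond, while C3-C5, C2-C4 and C6-C7 each drop to a single bond. The product has a five-membered ring fused to a six-membered ring, and the carbonate group stays on the double bond of the six-membered ring. The ring fusion at the saddle point is trans.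

So the questions are these. How high is the saddle point? How does that number move from one kind of energy to the next? And what happens at other levels on the same geometries?

Energies are given in electronic energy at ωB97M-V/def2-TZVP//B3LYP-D3(BJ)/def2-SVP in the gas phase, unless something else is named, and a barrier is counted from the reactant at its lowest located minimum. On that footing the step has a barrier of 26.2 kcal/mol in electronic energy above the reactant at its lowest located minimum at ωB97M-V/def2-TZVP//B3LYP-D3(BJ)/def2-SVP in the gas phase.

Now take the kinds of energy in turn. Zero-point energy comes in, and the calculation shows a barrier of 27.1 kcal/mol in electronic energy with zero-point energy above the reactant at its lowest located minimum at ωB97M-V/def2-TZVP//B3LYP-D3(BJ)/def2-SVP in the gas phase. Enthalpy comes next, with a barrier of 25.7 kcal/mol in enthalpy above the reactant at its lowest located minimum at ωB97M-V/def2-TZVP//B3LYP-D3(BJ)/def2-SVP in the gas phase. For free energy the step has a barrier of 30.7 kcal/mol in free energy (harmonic, 1 atm) above the reactant at its lowest located minimum at ωB97M-V/def2-TZVP//B3LYP-D3(BJ)/def2-SVP in the gas phase. Going from electronic energy to free energy (harmonic, 1 atm) at B3LYP-D3(BJ)/def2-SVP in the gas phase raises the barrier, counted from the reactant at its lowest located minimum, by 4.5 kcal/mol.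

The treatment of low modes after Grimme gives each vibration an entropy between that of a harmonic oscillator and that of a free rotor, the closer to the rotor the softer the vibration, while zero-point energy and enthalpy stay harmonic. With this treatment the step has a barrier of 29.4 kcal/mol in free energy (low modes after Grimme, 1 atm) above the reactant at its lowest located minimum at ωB97M-V/def2-TZVP//B3LYP-D3(BJ)/def2-SVP in the gas phase.

The standard state comes last. The harmonic treatment then gives a barrier of 30.7 kcal/mol in free energy (harmonic, 1 M) above the reactant at its lowest located minimum at ωB97M-V/def2-TZVP//B3LYP-D3(BJ)/def2-SVP in the gas phase. The treatment after Grimme gives a barrier of 29.4 kcal/mol in free energy (low modes after Grimme, 1 M) above the reactant at its lowest located minimum at ωB97M-V/def2-TZVP//B3LYP-D3(BJ)/def2-SVP in the gas phase.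

Now keep the structures and change the level. With the saddle point and the minima on both sides kept as optimised at B3LYP-D3(BJ)/def2-SVP, the barrier in electronic energy above the reactant at its lowest located minimum in the gas phase comes to 21.8 kcal/mol at B3LYP-D3(BJ)/def2-SVP, 21.1 kcal/mol at B3LYP-D3(BJ)/6-31G(d), 26.4 kcal/mol at M06-2X/def2-TZVP, 27.1 kcal/mol at ωB97X-D/6-311+G(d,p) and 26.2 kcal/mol at ωB97M-V/def2-TZVP. Take the shifts one at a time. To begin, in electronic energy in the gas phase, the change from B3LYP-D3(BJ)/def2-SVP to B3LYP-D3(BJ)/6-31G(d)//B3LYP-D3(BJ)/def2-SVP moves the barrier, counted from the reactant at its lowest located minimum, by 0.7 kcal/mol, which counts as about the same. Next, in electronic energy in the gas phase, the change from B3LYP-D3(BJ)/def2-SVP to M06-2X/def2-TZVP//B3LYP-D3(BJ)/def2-SVP raises the barrier, counted from the reactant at its lowest located minimum, by 4.5 kcal/mol. Then, in electronic energy in the gas phase, the change from B3LYP-D3(BJ)/def2-SVP to ωB97X-D/6-311+G(d,p)//B3LYP-D3(BJ)/def2-SVP raises the barrier, counted from the reactant at its lowest located minimum, by 5.3 kcal/mol.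

Where does the step lead? The step closes with a reaction energy in electronic energy between the minima at the two ends of the path at B3LYP-D3(BJ)/def2-SVP in the gas phase that comes to -35.8 kcal/mol. The reaction shows a reaction energy in electronic energy between the minima at the two ends of the path at ωB97M-V/def2-TZVP//B3LYP-D3(BJ)/def2-SVP in the gas phase that comes to -39.6 kcal/mol.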